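`FC(F)(F)[C:2]#[N+:4][O-:6].C[CH:1]=[O:7]`

Study notes on one saddle point, for later me. C2-O7 and O6-C1 are the two new bonds in `FC(F)(F)[C:2]#[N+:4][O-:6].C[CH:1]=[O:7]>>C[C@@H:1]1[O:6][N:4]=[C:2](C(F)(F)F)[O:7]1`. O7-C1 drops to a single bond, and C2-N4 stands as a triple bond on the left of the arrow and as a double bond on the right. On the left, C2 carries the trifluoromethyl group, N4 has the formal plus charge and O6 the formal minus charge; C1 carries the methyl group and a hydrogen. Reading round the product gives C1, O6, N4, C2, O7 and back to C1, so a ring of five atoms closes. As drawn, from left to right, this step is a 1,3-dipolar cycloaddition of a nitrile oxide to a carbonyl group.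

Open questions for these notes: how high is the saddle point above the two separated molecules? When someone says "the barrier" of this step, which number do they mean, given that one saddle point can be quoted as several? How far apart do those numbers lie?

Start with the bare number and fix the convention. Convention for everything below: what follows is electronic energy at ωB97M-V/def2-TZVP on geometries from B3LYP-D3(BJ)/def2-SVP in the gas phase, with each barrier counted from the separated molecules, wherever nothing else is named. On that footing the step has a barrier that comes to 13.7 kcal/mol in electronic energy above the separated molecules at ωB97M-V/def2-TZVP//B3LYP-D3(BJ)/def2-SVP in the gas phase. That is the reference for the rest of this page.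

Now walk through the kinds of energy one at a time, keeping the same saddle point throughout. Zero-point energy is the next thing to switch on, and it brings a barrier that comes to 14.7 kcal/mol in electronic energy with zero-point energy above the separated molecules at ωB97M-V/def2-TZVP//B3LYP-D3(BJ)/def2-SVP in the gas phase. Enthalpy is the next rung, with a barrier that comes to 14.1 kcal/mol in enthalpy above the separated molecules at ωB97M-V/def2-TZVP//B3LYP-D3(BJ)/def2-SVP in the gas phase. Going from electronic energy to enthalpy at B3LYP-D3(BJ)/def2-SVP in the gas phase moves the barrier, counted from the separated molecules, by 0.4 kcal/mol: the two values count as about the same. Free energy is the rung after that, and in its harmonic form the step has a barrier that comes to 26.8 kcal/mol in free energy (harmonic, 1 atm) above the separated molecules at ωB97M-V/def2-TZVP//B3LYP-D3(BJ)/def2-SVP in the gas phase. Going from electronic energy to free energy (harmonic, 1 atm) at B3LYP-D3(BJ)/def2-SVP in the gas phase raises the barrier, counted from the separated molecules, by 13.1 kcal/mol.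

Then the low modes. Grimme's treatment gives each vibration an entropy between that of a harmonic oscillator and that of a free rotor, nearer the rotor the softer the vibration, and it leaves zero-point energy and enthalpy harmonic. With that treatment the step has a barrier that comes to 27.2 kcal/mol in free energy (low modes after Grimme, 1 atm) above the separated molecules at ωB97M-V/def2-TZVP//B3LYP-D3(BJ)/def2-SVP in the gas phase.

One setting remains, the standard state. Moved to the other standard state, the harmonic treatment gives a barrier that comes to 24.9 kcal/mol in free energy (harmonic, 1 M) above the separated molecules at ωB97M-V/def2-TZVP//B3LYP-D3(BJ)/def2-SVP in the gas phase. Going from electronic energy to free energy (harmonic, 1 M) at B3LYP-D3(BJ)/def2-SVP in the gas phase raises the barrier, counted from the separated molecules, by 11.2 kcal/mol. The low-mode treatment on that same standard state gives a barrier that comes to 25.3 kcal/mol in free energy (low modes after Grimme, 1 M) above the separated molecules at ωB97M-V/def2-TZVP//B3LYP-D3(BJ)/def2-SVP in the gas phase.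

Last question: where does the step lead once past the saddle point? The step ends with a reaction energy of -39.2 kcal/mol in electronic energy between the minima at the two ends of the path at ωB97M-V/def2-TZVP//B3LYP-D3(BJ)/def2-SVP in the gas phase. The calculation also gives a reaction energy of -29.0 kcal/mol in electronic energy between the minima at the two ends of the path at B3LYP-D3(BJ)/def2-SVP in the gas phase.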